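`Cl/[CH:3]=[CH:9]/[CH:4]=[CH2:1].C[C:2](C)=[CH:8]C=O`

One group separates these two reactions: the chloro group on C3 of the diene `C=C/C=C/Cl` is replaced by the nitro group in `C=C/C=C/[N+](=O)[O-]`, and the partner `CC(C)=CC=O` serves in both. The chloro member is drawn as `Cl/[CH:3]=[CH:9]/[CH:4]=[CH2:1].C[C:2](C)=[CH:8]C=O>>C[C:2]1(C)[C@@H:3](Cl)[CH:9]=[CH:4][CH2:1][C@H:8]1C=O`, and the nitro member departs from it at that one position. Two bonds form, C1-C8 and C3-C2, and the product carries a ring of six atoms with the group still on C3. The group sits on an atom that gains a bond, at one end of the diene. The other end of the diene, C1, is a methylene end.

What does this swap do to the barrier? How far has the bond at the substituted carbon come at the transition state, set against the bond at the methylene end? What charges sit on the reacting carbons, and where does the step end?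

For the energies, unless something else is named, barriers are counted from the separated molecules and given in electronic energy, in the gas phase, at ωB97M-V/def2-TZVP//B3LYP-D3(BJ)/def2-SVP. Across the one change, from the chloro member to the nitro member the barrier in electronic energy above the separated molecules at ωB97M-V/def2-TZVP//B3LYP-D3(BJ)/def2-SVP in the gas phase goes down by 1.8 kcal/mol, from 21.3 kcal/mol to 19.5 kcal/mol.

The transition state of each member now comes into view, and with it the bonds that are forming; the charges are IAO charges and the bond orders are of Wiberg's kind, in the IAO basis, at B3LYP-D3(BJ)/def2-SVP. The change was made on C3. The bond to look at next is C3-C2, which joins that carbon to the carbon bearing the two methyl groups. The share of its change in bond order that C3-C2 has made at the transition state of the chloro member, 37%, is larger than that at the transition state of the nitro member, 31%. Within the chloro member, how does this bond stand against the other new bond? At the transition state of the chloro member, C3-C2 and C1-C8 are about equally far along. C1-C8 joins the methylene end to the carbon that carries the formyl group, and there the two members are about the same in the share of its change in bond order that C1-C8 has made and the charge on C8, all at the transition state. As for where the saddle point sits on the path, the transition state is early in both members.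

The charge on the carbon that carries the group comes next: the charge on C3 at the transition state of the chloro member, -0.15 e, is more negative than that at the transition state of the nitro member, -0.12 e. Its partner in the new bond, C2, belongs to the other molecule, and the charge on C2 at the transition state of the chloro member, 0.07 e, is more negative than that at the transition state of the nitro member, 0.10 e. At the methylene end, the charge on C1 at the transition state of the nitro member, -0.21 e, is more positive than that at the transition state of the chloro member, -0.24 e.

Where does the step end? The reaction energy in electronic energy between the separate, relaxed molecules of the two sides at ωB97M-V/def2-TZVP//B3LYP-D3(BJ)/def2-SVP in the gas phase for the chloro member, -42.2 kcal/mol, and that for the nitro member, -42.1 kcal/mol, are about the same.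

A second pair of barriers comes from the optimisation itself: the barrier in electronic energy above the separated molecules at B3LYP-D3(BJ)/def2-SVP in the gas phase for the nitro member, 12.4 kcal/mol, is lower than that for the chloro member, 14.6 kcal/mol.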